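How can `[CH2-][N+]#Cc1ccccc1` and `C#Cc1ccoc1` end up in two different rings, and which way round do they join?

Good question. It helps to begin by reading the two molecules with their atoms labelled: `c1ccc([C:4]#[N+:7][CH2-:2])cc1` and `c1cc([C:1]#[CH:6])co1`. In the phenyl-bearing molecule, C4 carries the phenyl ring, C4 is bonded to N7, and N7 is bonded to the methylene end, C2. The two reacting ends of this molecule are C4 and C2, with N7 between them. In the alkyne, C1 carries the furan ring and C6 carries a hydrogen, and these two carbons share the triple bond.

Both paths start from this same pair of molecules, and on each of them two new carbon-carbon bonds form. What differs is which end meets which. The reaction `c1ccc([C:4]#[N+:7][CH2-:2])cc1.c1cc([C:1]#[CH:6])co1>>c1ccc([C:4]2=[N:7][CH2:2][C:1](c3ccoc3)=[CH:6]2)cc1` joins C4 to C6 and C2 to C1: C4-C6 forms and C2-C1 forms, and the substituted carbon C4 meets the unsubstituted alkyne carbon. The reaction `c1ccc([C:4]#[N+:7][CH2-:2])cc1.c1cc([C:1]#[CH:6])co1>>c1ccc([C:4]2=[N:7][CH2:2][CH:6]=[C:1]2c2ccoc2)cc1` swaps the partners: C4-C1 forms and C2-C6 forms, and substituted carbon meets substituted carbon. These two routes take their names from that contact: substituted carbon at unsubstituted carbon, and substituted carbon at substituted carbon. Either way the product holds a five-membered ring with one nitrogen in it. In one product the furan-bearing C1 is bonded to C2, in the other to C4. On both paths C1-C6 is drawn triple in the alkyne and double in the product, and C4-N7 likewise goes from triple to double.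

Three things stay open. How close have the atoms of each new bond come at the saddle point? How high is each barrier? And what differs between the two saddle points?

For the charges we will meet, by bond order is meant the Wiberg bond order in the IAO basis, by charge the IAO charge, at B3LYP-D3(BJ)/def2-SVP. Take the pair that joins C4 to C6 and C2 to C1. C2-C1 at the transition state of the substituted carbon at unsubstituted carbon path, 2.62 Å, is longer than C4-C6, 2.35 Å. Now the pair with swapped partners, C4 to C1 and C2 to C6. C2-C6 at the transition state of the substituted carbon at substituted carbon path, 2.42 Å, is shorter than C4-C1, 2.52 Å. As for where each saddle point stands along its path, the transition state is early in both paths.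

Next come the heights of the two saddle points. For these, energies are given in electronic energy at ωB97M-V/def2-TZVP//B3LYP-D3(BJ)/def2-SVP in the gas phase, unless something else is named, and a barrier is counted from the separated molecules. Setting the two paths side by side, going from the substituted carbon at unsubstituted carbon path to the substituted carbon at substituted carbon path lowers the barrier in electronic energy above the separated molecules at ωB97M-V/def2-TZVP//B3LYP-D3(BJ)/def2-SVP in the gas phase by 1.6 kcal/mol, from 9.2 kcal/mol to 7.6 kcal/mol. On the direction of ring closure, the substituted carbon at substituted carbon path is favoured over the substituted carbon at unsubstituted carbon path, of the paths computed.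

What can be compared at the two saddle points themselves? The two paths are about the same in the charge on C4 and the charge on C2, all at the transition state. The two alkyne carbons remain to look at. One saddle point carries a charge of -0.22 e on C6 at the transition state of the substituted carbon at unsubstituted carbon path, beside a charge of -0.07 e on C1. The other carries a charge of -0.24 e on C6 at the transition state of the substituted carbon at substituted carbon path, beside a charge of -0.06 e on C1.

How do the two products compare with the starting pair? The reaction energy in electronic energy between the separate, relaxed molecules of the two sides at ωB97M-V/def2-TZVP//B3LYP-D3(BJ)/def2-SVP in the gas phase on the substituted carbon at unsubstituted carbon path, -97.7 kcal/mol, is lower than that on the substituted carbon at substituted carbon path, -95.1 kcal/mol. One closing pair of barriers is worth setting beside the earlier two: the barrier in electronic energy above the separated molecules at B3LYP-D3(BJ)/def2-SVP in the gas phase on the substituted carbon at substituted carbon path, 4.6 kcal/mol, is lower than that on the substituted carbon at unsubstituted carbon path, 5.9 kcal/mol.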